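`Fc1cccc([C:7]#[N+:3][O-:5])c1.C[C:1]1=[CH:8]C1`

Start with the ring of five reacting atoms at the saddle point, C7, N3, O5, C1 and C8, and hold it in mind while you read the reaction as drawn: `Fc1cccc([C:7]#[N+:3][O-:5])c1.C[C:1]1=[CH:8]C1>>C[C@@:1]12C[C@@H:8]1[C:7](c1cccc(F)c1)=[N:3][O:5]2`. The step drawn here, read from left to right, is a 1,3-dipolar cycloaddition of a nitrile oxide to an alkene.

Which molecule brings which atoms? The nitrile oxide brings three of them in a row: C7, N3 and O5. C7 is joined to N3 by a triple bond, N3 carries the formal positive charge, and O5, bonded to N3 alone, carries the formal negative charge. The alkene brings the other two, C1 and C8, joined by the double bond. You can see that this double bond sits inside a ring of three carbons, and the third member of that ring is a methylene group.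

What sits on the reacting atoms? On C7 stands a phenyl ring, and that ring carries a fluorine atom meta to the carbon bonded to C7. N3 and O5 carry no further group. On C1 stands a methyl group, and C1 is also bonded to the methylene carbon. C8 is bonded to the same methylene carbon and carries one hydrogen. So the two alkene carbons differ: C1 bears the methyl group, C8 the hydrogen.

Now go across the arrow. What has to change? Two bonds form, C7-C8 and O5-C1, so a new ring closes across the alkene carbons. C8-C1 drops to a single bond, and C7-N3 drops to a double bond. N3 and O5 carry no formal charge in the product as drawn. What happens to the ring of three carbons? It is still there, and it now shares the bond between C1 and C8 with the new ring. The substituents stay where they were: the fluorinated phenyl ring on C7, the methyl group on C1, the hydrogen on C8.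

At B3LYP-D3(BJ)/def2-SVP in the gas phase: electronic energies, counted from the complex of the two partners; a bond's progress is the share made of its change in Wiberg bond order between the path's two ends. 11.8 kcal/mol up to the saddle point, -62.7 kcal/mol from end to end of the path. The saddle point in numbers: C7-C8 2.28 Å (bond order 0.23) and O5-C1 2.47 Å (bond order 0.15). At the saddle point the two forming bonds have come 19% of their way on the mean; its class, 1,461 steps computed alike, has a median of 26%, with eight of ten from 21% to 31%: this step lies under the lower end of that span. Halved at the median of their reaction energies, -34.6 kcal/mol, these steps show a median of 24% at the saddle points of the more downhill half and of 29% in the other half: in this class the bonds have come less far at the saddle points of the more downhill steps; this step is of the more downhill half. Beside two other classes computed alike, from the most downhill on, each with its median reaction energy and the median of how far the bonds have come at its saddle points: this step's own class, 1,461 steps: -34.6 kcal/mol, 26%; 54 steps of the kind a ring closure of an alpha-diazoimine to a 1,2,3-triazole: -22.4 kcal/mol, 20%; 49 steps of the kind a loss of carbon monoxide from a pyrrole-2,3-dione to an imidoylketene: +39.7 kcal/mol, 75%. A next step of this step's class has 5 points to allow for around the class's median: eight of ten or more of its steps keep within that; less far the more downhill that next step is. For steps of this kind the more reliable ωB97M-V/def2-TZVP puts the reaction energy about 10 kcal/mol lower than B3LYP-D3(BJ)/def2-SVP does, which would make it about -73 kcal/mol for this step. At ωB97M-V/def2-TZVP the median reaction energy for this step's class would be about -45 kcal/mol in place of -34.6 kcal/mol. At ωB97M-V/def2-TZVP the median reaction energy for the loss of carbon monoxide from a pyrrole-2,3-dione to an imidoylketene would be about +31 kcal/mol in place of +39.7 kcal/mol.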